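Start with what the forecaster could see: the structures, the bonds that change, the level, the medium and what was being asked. What it could not see was any number from the calculation. Take the step as drawn: `COC(=O)[N:9]=[N+:2]=[N-:3].C[C:4]#[C:5]CO>>COC(=O)[n:9]1[n:2][n:3][c:5](CO)[c:4]1C`. The step drawn here, read from left to right, is a 1,3-dipolar cycloaddition of an azide to an alkyne. Partner A is `COC(=O)[N:9]=[N+:2]=[N-:3]`, which bears N2, N3 and N9, and partner B is `C[C:4]#[C:5]CO`, which bears C4 and C5.

Now read the drawing with me. What sits on the azide? An ester group, on N9, at one end of the three-nitrogen chain, with N3 at the other end. What sits on the alkyne? A methyl group on C4 and a hydroxymethyl group on C5. Which bonds must form? N9-C4 and N3-C5. The product on the right is a five-membered ring holding three nitrogens and two carbons.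

What would you make of this with no computer at hand? The forecaster reasoned that the ester group on N9 would draw electron density out of the azide and lower its empty orbital. It reasoned that partner A would then be the accepting side and that partner B would be the mildly electron-rich side. Which forming bond should be the shorter one? The forecaster mistakenly thought the substituted nitrogen would carry the larger coefficient in the accepting orbital (in an azide the terminal nitrogen, here N3, carries it), and concluded that N9-C4 should be the shorter forming bond at the transition state and N3-C5 should be the longer one. The forecaster assumed the two alkyl groups would be alike in donor strength, so the difference between the two bonds should stay moderate. How far along the path should the saddle point lie? The forecaster reasoned that the strongly exothermic closure of the ring would place the transition state centrally on the path. How high should the barrier be? The forecaster thought the two groups on the alkyne would push the barrier up and that the electron-poor azide would make up for it. It guessed a value for the barrier above the complex of the two partners, and it guessed a value for each forming bond.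

Now the calculation. What follows is free energy (low modes after Grimme, 1 M) at ωB97X-D/def2-TZVP on geometries from B3LYP-D3(BJ)/def2-SVP in the gas phase, with each barrier counted from the complex of the two partners, wherever nothing else is named. Along the path the bonds change in one stage. What does the whole step amount to? It comes with a reaction energy of -55.3 kcal/mol at ωB97X-D/def2-TZVP//B3LYP-D3(BJ)/def2-SVP in the gas phase, in free energy (low modes after Grimme, 1 M), between the minima at the two ends of the path. How high is the pass on the way there? With the saddle point and the minima on both sides kept as optimised at B3LYP-D3(BJ)/def2-SVP, the barrier in free energy (low modes after Grimme, 1 M) above the complex of the two partners in the gas phase comes to 23.4 kcal/mol at B3LYP-D3(BJ)/def2-SVP, 20.2 kcal/mol at B3LYP/6-31G(d), 22.6 kcal/mol at PBE0-D3(BJ)/def2-TZVP, 26.4 kcal/mol at ωB97X-D/6-311+G(d,p) and 27.6 kcal/mol at ωB97X-D/def2-TZVP. The blind forecast of 27.0 kcal/mol for the barrier in free energy (low modes after Grimme, 1 M) above the complex of the two partners at ωB97X-D/def2-TZVP//B3LYP-D3(BJ)/def2-SVP in the gas phase lies 0.6 kcal/mol under the calculated value and counts as a hit.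

Now walk onto the saddle point, and take the bond at the ester end of the azide. The optimised structure has N9-C4 at 2.29 Å at the transition state. The forecast of 2.14 Å for N9-C4 is 0.15 Å shorter than the calculated value and counts as a hit. At the other end of the azide, the calculation has N3-C5 at 2.14 Å. The forecast of 2.26 Å for N3-C5 is 0.12 Å longer than the calculated value and counts as a hit. Put the two side by side: N9-C4 at the transition state, 2.29 Å, is longer than N3-C5, 2.14 Å. The forecast that N9-C4 would be the shorter of the two forming bonds does not hold. You can set both against the finished ring, which has N9-C4 at 1.38 Å at the product end of the path and N3-C5 at 1.37 Å.

How far have the bonds come by the count of bond order? Bond orders are Wiberg bond orders in the IAO basis and charges are IAO charges, at B3LYP-D3(BJ)/def2-SVP. The two forming bonds come in with N9-C4 with a bond order of 0.22 at the transition state and N3-C5 with a bond order of 0.31. Beside them stand N2-N3 with a bond order of 2.14 and C4-C5 with a bond order of 2.46, in the azide chain and the alkyne. What share of the full change is that for the new bonds? N9-C4 has made 19% of its change in bond order, and N3-C5 has made 24% of its change in bond order. On average the two forming bonds stand at 21% of their change in bond order. The blind forecast that the transition state would be central does not hold: the saddle point is early.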